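`Clc1cc[n:8]cc1.C[CH2:7][S+:6](C)C`

Start with two bonds: N8-C7 forms and C7-S6 breaks, in the step drawn as `Clc1cc[n:8]cc1.C[CH2:7][S+:6](C)C>>C[CH2:7][n+:8]1ccc(Cl)cc1.C[S:6]C`. Read the left side with me. What is N8? It is the ring nitrogen of `Clc1cc[n:8]cc1`, a six-membered ring with a chlorine on one of its carbons. And C7? It is the methylene carbon of an ethyl group on S6, and S6 also carries two methyl groups and the positive formal charge of `C[CH2:7][S+:6](C)C`. Now the right side. The ethyl group stands on N8, the positive formal charge stands there too, and S6 remains with its two methyl groups in `CSC`.

The step drawn here, read from left to right, is a bimolecular transfer of an alkyl group from an onium salt to an azine.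

What do you want to know about it? How high is the barrier? And when somebody says "the barrier", which number do they mean? One saddle point can be quoted as several numbers, all of them correct, and you need to know what each one is counted in and counted from. How far apart do those numbers lie when the level of theory changes? What does the surrounding medium do? And where does the step end up?

Let us fix the convention before any energy appears: barriers are counted from the separated molecules; the geometries were optimised in that medium too; unless something else is named they are given in electronic energy, in a conductor-like polarizable continuum model of acetonitrile, at ωB97M-V/def2-TZVP//B3LYP-D3(BJ)/ma-def2-SVP (with p functions on hydrogen). For the transfer of the ethyl group, the calculation arrives at a barrier in electronic energy above the separated molecules at ωB97M-V/def2-TZVP//B3LYP-D3(BJ)/ma-def2-SVP (with p functions on hydrogen) in a conductor-like polarizable continuum model of acetonitrile that comes to 25.5 kcal/mol.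

Is that the number, then? It is one number for this saddle point. Now change the level of theory and leave everything else alone. Keeping the structures of the saddle point and of the minima on both sides as B3LYP-D3(BJ)/ma-def2-SVP (with p functions on hydrogen) gave them, the barrier in electronic energy above the separated molecules in a conductor-like polarizable continuum model of acetonitrile is 18.5 kcal/mol at B3LYP-D3(BJ)/ma-def2-SVP (with p functions on hydrogen), 20.7 kcal/mol at B3LYP-D3(BJ)/def2-TZVP, 25.8 kcal/mol at M06-2X/def2-TZVP, 26.1 kcal/mol at ωB97X-D/def2-TZVP and 25.5 kcal/mol at ωB97M-V/def2-TZVP. You now hold five figures for one saddle point, and each belongs with the name of its level.

Three media come next, one at a time. Going from the gas phase to a conductor-like polarizable continuum model of dichloromethane at B3LYP-D3(BJ)/ma-def2-SVP (with p functions on hydrogen), both on the geometries optimised in a conductor-like polarizable continuum model of acetonitrile, in electronic energy, raises the barrier, counted from the separated molecules, by 11.3 kcal/mol. Next, going from the gas phase to a conductor-like polarizable continuum model of acetonitrile at B3LYP-D3(BJ)/ma-def2-SVP (with p functions on hydrogen), both on the geometries optimised in a conductor-like polarizable continuum model of acetonitrile, in electronic energy, raises the barrier, counted from the separated molecules, by 12.3 kcal/mol. Then, going from the gas phase to a conductor-like polarizable continuum model of water at B3LYP-D3(BJ)/ma-def2-SVP (with p functions on hydrogen), both on the geometries optimised in a conductor-like polarizable continuum model of acetonitrile, in electronic energy, raises the barrier, counted from the separated molecules, by 12.5 kcal/mol.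

And where does the step lead, once the ethyl group has crossed over? The path has a -9.9 kcal/mol reaction energy in electronic energy between the minima at the two ends of the path at B3LYP-D3(BJ)/ma-def2-SVP (with p functions on hydrogen) in a conductor-like polarizable continuum model of acetonitrile. The step ends with a -6.6 kcal/mol reaction energy in electronic energy between the minima at the two ends of the path at ωB97M-V/def2-TZVP//B3LYP-D3(BJ)/ma-def2-SVP (with p functions on hydrogen) in a conductor-like polarizable continuum model of acetonitrile.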